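Look at the drawing, `c1ccc([C:1]#[N+:4][S-:5])cc1.c1csc([C:9]#[CH:3])c1>>c1ccc(-[c:1]2[n:4][s:5][cH:3][c:9]2-c2cccs2)cc1`, and ask what sits on each reacting atom. C1 carries a phenyl group and is bonded to N4, and N4 is bonded to S5, which bears a formal negative charge. On the alkyne, C9 carries a thienyl group and C3 carries a hydrogen. Two bonds form, C1-C9 and S5-C3. The drawn product is a five-membered ring with the phenyl and thienyl groups on neighbouring carbons.

As drawn, from left to right, this step is a 1,3-dipolar cycloaddition of a nitrile sulfide to an alkyne.

What would you expect before any calculation? The forecaster reasoned that nitrile sulfides are high-energy dipoles with a small frontier-orbital gap toward alkynes, and that their barriers should be low. It reasoned that the orientation drawn should be the slightly harder of the two, with a poorer electronic match and the two aryl groups brought close. It thought conjugation with the rings of both partners should raise the barrier a little. The forecaster judged that two new single bonds and a new aromatic ring should far outweigh the lost triple-bond character, and it expected a strongly exothermic step.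

So how high is the barrier? Here the level is ωB97M-V/def2-TZVP//B3LYP-D3(BJ)/def2-SVP in the gas phase, energies are told in electronic energy and a barrier is measured from the separated molecules, save where something else is named. The calculation gives a 10.4 kcal/mol barrier above the separated molecules, in electronic energy at ωB97M-V/def2-TZVP//B3LYP-D3(BJ)/def2-SVP in the gas phase. The blind forecast of 13.0 kcal/mol for the barrier in electronic energy above the separated molecules at ωB97M-V/def2-TZVP//B3LYP-D3(BJ)/def2-SVP in the gas phase was 2.6 kcal/mol too high.

What if you move the zero? Then you read an 18.4 kcal/mol barrier above the complex of the two partners, in electronic energy at ωB97M-V/def2-TZVP//B3LYP-D3(BJ)/def2-SVP in the gas phase.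

Now keep the geometries and change the method. The barrier in electronic energy above the separated molecules in the gas phase, always with the saddle point and the minima on both sides as optimised at B3LYP-D3(BJ)/def2-SVP, comes to 6.4 kcal/mol at B3LYP-D3(BJ)/def2-SVP, 19.9 kcal/mol at B3LYP/6-31G(d), 9.0 kcal/mol at B3LYP-D3(BJ)/def2-TZVP, 5.5 kcal/mol at PBE0-D3(BJ)/def2-SVP and 10.4 kcal/mol at ωB97M-V/def2-TZVP. Measure these against the method that made the geometries. Take the smaller basis set without its dispersion term: in electronic energy in the gas phase, the change from B3LYP-D3(BJ)/def2-SVP to B3LYP/6-31G(d)//B3LYP-D3(BJ)/def2-SVP raises the barrier, counted from the separated molecules, by 13.5 kcal/mol. Next comes the triple-zeta basis: in electronic energy in the gas phase, the change from B3LYP-D3(BJ)/def2-SVP to B3LYP-D3(BJ)/def2-TZVP//B3LYP-D3(BJ)/def2-SVP raises the barrier, counted from the separated molecules, by 2.6 kcal/mol. Then the other functional: in electronic energy in the gas phase, the change from B3LYP-D3(BJ)/def2-SVP to PBE0-D3(BJ)/def2-SVP//B3LYP-D3(BJ)/def2-SVP moves the barrier, counted from the separated molecules, by 0.9 kcal/mol: the two values count as about the same.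

What does a continuum around the molecules do? Take acetonitrile: going from the gas phase to a conductor-like polarizable continuum model of acetonitrile at B3LYP-D3(BJ)/def2-SVP, in electronic energy, raises the barrier, counted from the separated molecules, by 3.0 kcal/mol, and going from the gas phase to the SMD (solvation model based on density) continuum model of acetonitrile at B3LYP-D3(BJ)/def2-SVP, in electronic energy, raises the barrier, counted from the separated molecules, by 3.5 kcal/mol. Take toluene: going from the gas phase to a conductor-like polarizable continuum model of toluene at B3LYP-D3(BJ)/def2-SVP, in electronic energy, raises the barrier, counted from the separated molecules, by 1.5 kcal/mol, and going from the gas phase to the SMD (solvation model based on density) continuum model of toluene at B3LYP-D3(BJ)/def2-SVP, in electronic energy, raises the barrier, counted from the separated molecules, by 3.0 kcal/mol.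

Where does the step lead? The path ends in a reaction energy that comes to -76.8 kcal/mol between the minima at the two ends of the path, in electronic energy at ωB97M-V/def2-TZVP//B3LYP-D3(BJ)/def2-SVP in the gas phase. The geometry's own method has a reaction energy that comes to -66.9 kcal/mol between the minima at the two ends of the path, in electronic energy at B3LYP-D3(BJ)/def2-SVP in the gas phase. The calculation also reports a reaction energy that comes to -84.8 kcal/mol between the separate, relaxed molecules of the two sides, in electronic energy at ωB97M-V/def2-TZVP//B3LYP-D3(BJ)/def2-SVP in the gas phase. The blind forecast of -78.0 kcal/mol for the reaction energy in electronic energy between the separate, relaxed molecules of the two sides at ωB97M-V/def2-TZVP//B3LYP-D3(BJ)/def2-SVP in the gas phase was 6.8 kcal/mol too high.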